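A methyl group caps one end of the chain, and a methylene caps the other, on the carbon that bears the chlorophenyl ring: `Clc1ccccc1[C:10](=[CH2:11])/[CH:6]=[CH:1]\[CH:3]=[CH:4]/[CH3:7]>>Clc1ccccc1/[C:10]([CH3:11])=[CH:6]/[CH:1]=[CH:3]\[CH:4]=[CH2:7]`.

H7 starts on the methyl carbon C7. C11 is the methylene end, bonded to C10. I count along the chain from C7 through C4, C3, C1, C6 and C10 to C11, and I get seven carbons. So H7-C7 breaks and H7-C11 forms. The double bonds shift too: C7-C4, C3-C1 and C6-C10 each rise to a double bond, while C4-C3, C1-C6 and C10-C11 each drop to a single bond. The step drawn here, read from left to right, is a [1,7]-sigmatropic hydrogen shift.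

What does that cost? The forecaster pictured the chain coiling into a helix, with H7 between C7 and C11. It reasoned that the cis geometries of the reactant would make that coiling cheap. The forecaster argued that the whole pi system would stay engaged, and that this would keep the barrier in check.

And the end point? The forecaster reasoned that the product would gain a trisubstituted alkene at C10 and linear conjugation from the ring to the vinyl end. It judged that these would outweigh the lost alkyl substitution. The product should then lie below the reactant.

I need energies now. What follows is electronic energy at ωB97M-V/def2-TZVP on geometries from B3LYP-D3(BJ)/def2-SVP in the gas phase wherever nothing else is named, with each barrier counted from the reactant at its lowest located minimum.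

How high is the saddle point? Keeping the structures of the saddle point and of the minima on both sides as B3LYP-D3(BJ)/def2-SVP gave them, the barrier in electronic energy above the reactant at its lowest located minimum in the gas phase is 19.6 kcal/mol at B3LYP-D3(BJ)/def2-SVP, 24.4 kcal/mol at M06-2X/def2-TZVP, 17.9 kcal/mol at PBE0-D3(BJ)/def2-SVP and 26.3 kcal/mol at ωB97M-V/def2-TZVP. The blind forecast of 24.0 kcal/mol for the barrier in electronic energy above the reactant at its lowest located minimum at ωB97M-V/def2-TZVP//B3LYP-D3(BJ)/def2-SVP in the gas phase lies 2.3 kcal/mol under the calculated value.

Next I set each level against the one that made the geometries. Set against B3LYP-D3(BJ)/def2-SVP, M06-2X/def2-TZVP//B3LYP-D3(BJ)/def2-SVP raises the barrier, counted from the reactant at its lowest located minimum, by 4.8 kcal/mol, both in electronic energy in the gas phase. I note that and take the second comparison. Set against B3LYP-D3(BJ)/def2-SVP, PBE0-D3(BJ)/def2-SVP//B3LYP-D3(BJ)/def2-SVP lowers the barrier, counted from the reactant at its lowest located minimum, by 1.7 kcal/mol, both in electronic energy in the gas phase.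

Now I follow the step to its end. The path ends on a reaction energy of 0.4 kcal/mol in electronic energy between the minima at the two ends of the path at ωB97M-V/def2-TZVP//B3LYP-D3(BJ)/def2-SVP in the gas phase. I also get a reaction energy of 0.2 kcal/mol in electronic energy between the minima at the two ends of the path at B3LYP-D3(BJ)/def2-SVP in the gas phase. The calculation adds a reaction energy of -1.9 kcal/mol in electronic energy between the separate, relaxed molecules of the two sides at ωB97M-V/def2-TZVP//B3LYP-D3(BJ)/def2-SVP in the gas phase. The blind forecast of -3.0 kcal/mol for the reaction energy in electronic energy between the separate, relaxed molecules of the two sides at ωB97M-V/def2-TZVP//B3LYP-D3(BJ)/def2-SVP in the gas phase lies 1.1 kcal/mol under the calculated value and counts as a hit.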